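Let us put the starting structure on the board, `C[C@H:6]1[CH-:3][C@@H](O)[N@@H+:2]1C`, and read what sits around the reacting atoms. N2 is a ring nitrogen that carries a formal positive charge, one hydrogen and a methyl group. C6 is bonded to N2, bears a methyl group of its own, and is bonded on its other side to C3. C3 carries the formal negative charge and one hydrogen, and its other neighbour is the carbon that holds the hydroxyl group, which in turn goes back to N2. So plus and minus sit across a ring of four atoms, with C6 between them on one side and the hydroxyl-bearing carbon on the other.

Now the product, `C/[CH:6]=[CH:3]\C(O)[NH:2]C`. The ring is gone and both formal charges are gone with it. N2-C6 breaks, and N2 keeps its hydrogen, its methyl group and its link to the hydroxyl-bearing carbon. C3-C6 rises to a double bond, with the methyl group at one end of the alkene and the chain to nitrogen at the other. Two bonds change, then, in one step, and at the saddle point the reacting atoms form a ring of four atoms.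

We have the saddle point and the minima on both sides optimised at B3LYP-D3(BJ)/def2-SVP, and the other levels evaluated as single points on those geometries. What do we want to know? How high is the climb from the reactant minimum? And how much does that number move when we change the functional, and then the basis set with it?

We fix our convention before any energy goes on the board: unless something else is named, an energy here is an electronic energy at B3LYP-D3(BJ)/def2-SVP in the gas phase, and a barrier is counted from the minimum at the reactant end of the path. For the ring opening the calculation gives a barrier of 9.4 kcal/mol in electronic energy above the minimum at the reactant end of the path at B3LYP-D3(BJ)/def2-SVP in the gas phase. We then go along the row of levels, and the calculation gives a barrier of 9.8 kcal/mol in electronic energy above the minimum at the reactant end of the path at B3LYP/def2-SVP//B3LYP-D3(BJ)/def2-SVP in the gas phase. Next in the row comes a barrier of 11.2 kcal/mol in electronic energy above the minimum at the reactant end of the path at M06-2X/def2-TZVP//B3LYP-D3(BJ)/def2-SVP in the gas phase. The remaining functional yields a barrier of 10.8 kcal/mol in electronic energy above the minimum at the reactant end of the path at ωB97M-V/def2-TZVP//B3LYP-D3(BJ)/def2-SVP in the gas phase.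

The reaction energies get their own corner of the board. For the geometry's own level the calculation gives a reaction energy of -55.0 kcal/mol in electronic energy between the minima at the two ends of the path at B3LYP-D3(BJ)/def2-SVP in the gas phase. Along the same row we then find a reaction energy of -55.2 kcal/mol in electronic energy between the minima at the two ends of the path at B3LYP/def2-SVP//B3LYP-D3(BJ)/def2-SVP in the gas phase. After that we write a reaction energy of -53.7 kcal/mol in electronic energy between the minima at the two ends of the path at M06-2X/def2-TZVP//B3LYP-D3(BJ)/def2-SVP in the gas phase. The row closes with a reaction energy of -52.3 kcal/mol in electronic energy between the minima at the two ends of the path at ωB97M-V/def2-TZVP//B3LYP-D3(BJ)/def2-SVP in the gas phase.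

Now the shifts of the barrier, in the same order. By the calculation, going from B3LYP-D3(BJ)/def2-SVP to B3LYP/def2-SVP//B3LYP-D3(BJ)/def2-SVP, in electronic energy in the gas phase, moves the barrier, counted from the minimum at the reactant end of the path, by 0.5 kcal/mol, which counts as about the same. For the next functional, going from B3LYP-D3(BJ)/def2-SVP to M06-2X/def2-TZVP//B3LYP-D3(BJ)/def2-SVP, in electronic energy in the gas phase, raises the barrier, counted from the minimum at the reactant end of the path, by 1.8 kcal/mol. And for the remaining one, going from B3LYP-D3(BJ)/def2-SVP to ωB97M-V/def2-TZVP//B3LYP-D3(BJ)/def2-SVP, in electronic energy in the gas phase, raises the barrier, counted from the minimum at the reactant end of the path, by 1.5 kcal/mol.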